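The bonds at stake in `FC(F)(F)[C:5]1=[C:2](c2ccoc2)[C@@H:8]2CC[C@H:9]1[C:1]2=[O:6]>>[O+:6]#[C-:1].FC(F)(F)[C:5]1=[CH:9]CC[CH:8]=[C:2]1c1ccoc1` are C8-C1 and C9-C1, and both break. As drawn, from left to right, this step is a cheletropic loss of carbon monoxide from a cyclic ketone to a diene.

The drawing asks for more than these two cleavages. C1 bears O6 and bridges C8 and C9 across a six-membered ring, and that ring remains in the product. Within it, C8-C2 rises to a double bond, C5-C9 rises to a double bond, and C2-C5 drops to a single bond. The reacting ring carries a trifluoromethyl group on C5 and a furan ring on C2, so its two bridgehead neighbours, C8 and C9, stand in different surroundings. Does one of the two bonds to C1 give way ahead of the other, or do they go in concert?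

The optimised reactant has C8-C1 at 1.54 Å at the reactant end of the path and C9-C1 at 1.55 Å. The computed geometry then has C8-C1 at 2.09 Å and C9-C1 at 2.13 Å at the transition state. By bond order is meant the Wiberg bond order in the IAO basis, by charge the IAO charge, at B3LYP-D3(BJ)/def2-SVP. How far have the two bonds come at that point? The two breaking bonds have made 58% of their change in bond order on average at the transition state, and at the transition state, C9-C1 and C8-C1 are about equally far along. Along the path C9-C1 and C8-C1 change together, and the path runs in one stage. The transition state is central.

What of the departing unit itself? Its carbon-oxygen link, drawn double in the reactant and triple in carbon monoxide, shows a bond order of 2.25 for C1-O6 at the transition state. The charge on its carbon is the next thing to ask about: the calculation has C1 with a charge of 0.40 e at the reactant end of the path, against C1 with a charge of 0.20 e at the transition state.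

How high is the climb, and where does it lead? Here the level is M06-2X/def2-TZVP//B3LYP-D3(BJ)/def2-SVP in the gas phase, energies are told in electronic energy and a barrier is measured from the minimum at the reactant end of the path, save where something else is named. The step costs a barrier that comes to 36.0 kcal/mol above the minimum at the reactant end of the path, in electronic energy at M06-2X/def2-TZVP//B3LYP-D3(BJ)/def2-SVP in the gas phase. It closes with a reaction energy that comes to 4.3 kcal/mol between the minima at the two ends of the path, in electronic energy at M06-2X/def2-TZVP//B3LYP-D3(BJ)/def2-SVP in the gas phase.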